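Bonds to make, read off `[H]/[N:7]=[C:4](/C)[C:1](N)=[C:2](C)C>>C[C:2]1(C)[C:1]2(N)[NH:7][C:4]21C`: C4-C2 and C1-N7. A class here gathers steps in which the same bonds change; in this step a carbon-carbon bond forms, a carbon-nitrogen bond forms, a carbon-carbon double bond becomes a single bond and a carbon-nitrogen double bond becomes a single bond; its fellow members are steps that start from one molecule, from a public data set, recomputed here. For the class it counts which bonds change and which of them share an atom, nothing else in the molecule; no member has more than 9 non-hydrogen atoms.

The reactant is an open chain with no ring: N7, a nitrogen carrying one hydrogen, is double-bonded to C4, C4 is singly bonded to C1, and C1 is double-bonded to C2. That makes N7 and C4 an imine unit and C1 and C2 an alkene unit, joined through C4 and C1. C4 bears a methyl group, C1 bears an amino group, and C2 bears two methyl groups. C4-C2 forms between the imine carbon and the alkene end, and C1-N7 forms between the amino-bearing carbon and the imine nitrogen. C1-C2 drops to a single bond, and C4-N7 drops to a single bond. The product is bicyclic, with two three-membered rings that have C1 and C4 in common: an all-carbon ring through C2 and a nitrogen ring through N7. In it N7 is a ring nitrogen bearing one hydrogen, C1 a ring-fusion carbon bearing the amino group, C4 a ring-fusion carbon bearing the methyl group, and C2 a ring carbon bearing both methyl groups.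

Geometries from B3LYP-D3(BJ)/def2-SVP; on them electronic energies in the gas phase, barriers from the minimum at the reactant end of the path. This step's barrier is 75.1 kcal/mol at B3LYP-D3(BJ)/def2-SVP and 78.0 kcal/mol at ωB97M-V/def2-TZVP: it moves by +2.9 kcal/mol. Among the 91 steps of its class computed alike the median move is -2.8 kcal/mol; between -6.6 kcal/mol and +1.3 kcal/mol lie eight of ten: this step lies over the upper end of that span. A median move of -2.8 kcal/mol is less than the scatter around it: the allowance counts for more than the median; for a next step computed alike expect the barrier at ωB97M-V/def2-TZVP within 4.1 kcal/mol of its barrier at B3LYP-D3(BJ)/def2-SVP plus the class's median: of the steps counted, eight of ten or more bear that out. With nothing added this step's barriers at B3LYP-D3(BJ)/def2-SVP and at ωB97M-V/def2-TZVP lie 2.9 kcal/mol apart; the sum with the median, 72.3 kcal/mol, is 5.7 kcal/mol off, outside the allowance; for this one step adding the median widens the miss. This step belongs to the 91 steps counted.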